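Question: which bonds change in the step from this imidate to its amide, between which atoms, and what barrier does the calculation give for it?

The structures as drawn, `C/[N:1]=[C:5](\C)[O:3][c:6]1ccccc1>>C[N:1]([C:5](C)=[O:3])[c:6]1ccccc1`, put a methyl group on N1, a methyl group on C5, and a phenyl ring on O3, joined through its carbon C6. The step drawn here, read from left to right, is a Chapman rearrangement.

In the reactant, an aryl imidate, C5 stands in a double bond to N1 and a single bond to O3, so C5 carries three neighbours and no hydrogen. O3 links C5 to C6. N1 has two neighbours, C5 and its methyl carbon, and the double bond is drawn with the methyl group on N1 on the same side as the methyl group on C5 and across from O3. C6 is a ring carbon with O3 as its one substituent; each of the other five ring carbons bears a hydrogen, so the ring has no further group on it. Neither side carries a formal charge, and each side is one molecule made of the same atoms, so the phenyl ring passes from O3 to N1.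

One bond forms, one breaks, and two change order. C6-O3 breaks. C6-N1 forms as a new bond. O3-C5 rises to a double bond. C5-N1 drops to a single bond. The two methyl groups stay on N1 and C5, and the phenyl ring keeps its six carbons.

The product is an amide: N1 now bears three carbons, namely its methyl carbon, C5 and C6, and C5 bears a carbonyl oxygen, O3, beside its methyl group.

On geometries from B3LYP-D3(BJ)/def2-SVP throughout: electronic energies in the gas phase, with barriers from the reactant at its lowest located minimum. Between B3LYP-D3(BJ)/def2-SVP and B3LYP-D3(BJ)/def2-TZVP this step's barrier moves by -0.4 kcal/mol: from 40.8 kcal/mol to 40.4 kcal/mol. Its class, 117 steps computed alike, has a median of -0.5 kcal/mol for that change, with eight of ten from -1.8 kcal/mol to +0.1 kcal/mol: this step lies inside that span. Between B3LYP-D3(BJ)/def2-SVP and B3LYP-D3(BJ)/def2-TZVP the class's median move is small, -0.5 kcal/mol: on a next step of this class computed alike it is the allowance that counts: 1.3 kcal/mol around the barrier at B3LYP-D3(BJ)/def2-SVP with the median added, as in eight of ten or more of these steps. This step's own sum, 40.3 kcal/mol, misses its barrier at B3LYP-D3(BJ)/def2-TZVP by 0.1 kcal/mol: within the allowance; without the median added the miss is 0.4 kcal/mol; this step is one of the 117 steps counted.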